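Which bonds have to be made and broken in the step `[H]/N=C(/[CH:5]=[O:3])[C:6](O)([OH:8])[C:2](N)=O>>[H]/N=C(/[CH:5]([OH:3])[C:2](N)=O)[C:6](O)=[O:8]`, and what is there to allow for in its barrier? The steps of one class all share one pattern of changing bonds between the same elements; in this step a carbon-carbon bond forms, a hydrogen-oxygen bond forms, a carbon-carbon bond breaks, a hydrogen-oxygen bond breaks, a carbon-oxygen single bond becomes a double bond and a carbon-oxygen double bond becomes a single bond; the members are steps that start from one molecule, taken from two public data sets and computed anew. Membership goes by the changing bonds and by which of them share an atom, not by what else the molecule bears; the largest member has 10 non-hydrogen atoms.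

C5-C2 and O3-H8 have to be made, and C6-C2 and O8-H8 have to be broken. The reactant is an open chain built round one imine carbon, which carries an imine nitrogen with one hydrogen and has two carbon neighbours, C5 and C6. C5 is an aldehyde carbon: it bears one hydrogen and is double-bonded to O3. C6 has four single bonds: to the imine carbon, to a hydroxyl oxygen, to O8, which carries H8, and to C2. C2 is the carbon of a primary amide group and bears the amino nitrogen and a carbonyl oxygen. C5 and C2 share no bond in the reactant, and neither do O3 and H8. In the step, C5-O3 drops to a single bond and C6-O8 rises to a double bond. At the saddle point the reacting atoms form a ring of six atoms: H8, O3, C5, C2, C6 and O8. In the product the amide group stands on C5, which now also bears a hydroxyl group made of O3 and the former H8, and C6 is the carbon of a carboxylic acid group, with O8 as its carbonyl oxygen.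

Electronic energies in the gas phase, barriers from the minimum at the reactant end of the path; both levels on geometries from B3LYP-D3(BJ)/def2-SVP. 47.7 kcal/mol at B3LYP/def2-SVP, 46.5 kcal/mol at B3LYP-D3(BJ)/def2-SVP: this step's barrier moves by -1.2 kcal/mol between the two. Eight of ten of the 178 steps of its class computed alike show a move between -1.9 kcal/mol and 0.0 kcal/mol, with a median of -0.9 kcal/mol: this step lies inside that span. The class's median move, -0.9 kcal/mol, is smaller than the allowance, so it is the allowance that counts; for a next step of this class computed alike, add the class's median to its barrier at B3LYP/def2-SVP and allow 1.0 kcal/mol either way for the barrier at B3LYP-D3(BJ)/def2-SVP: it held in eight of ten or more of these steps. On this step itself the barrier at B3LYP/def2-SVP lies 1.2 kcal/mol from the one at B3LYP-D3(BJ)/def2-SVP; the median added brings it to 46.8 kcal/mol, 0.3 kcal/mol away: within the allowance. This step belongs to the 178 steps counted.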